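Take the groups at the reacting atoms in `O=c1o[cH:1][cH:8][cH:6][cH:4]1.COC(=O)[C:2](SC)=[CH2:5]>>COC(=O)[C@@:2]1(SC)[C@@H:1]2OC(=O)[C@@H:4]([CH:6]=[CH:8]2)[CH2:5]1` as your way in. The step drawn here, read from left to right, is a Diels-Alder reaction of a 2-pyrone with an alkene. What sits at the four reacting ends? In the pyrone ring, C1 carries the ring oxygen and C4 stands next to the lactone carbonyl carbon, and each of them bears one hydrogen. On the alkene, you find two groups on C2, a methyl ester group and a methylthio group, while C5 is an unsubstituted methylene end. And what lies between C1 and C4 on the other side of the ring? The two carbons C8 and C6, each with one hydrogen, with C8 bonded to C1 and C6 bonded to C4. Which bonds change? Two bonds form: C4-C5 joins the methylene end to the ring carbon next to the carbonyl, and C1-C2 joins the disubstituted alkene carbon to the ring carbon that holds the oxygen. The alkene bond C5-C2 drops to a single bond. In the pyrone, C8-C1 and C4-C6 each drop to a single bond, and C6-C8 rises to a double bond. What is new in the product? You now have a six-membered carbon ring, bridged between C1 and C4 by the lactone oxygen and carbonyl carbon, and C2 has become a quaternary carbon. Gas phase, electronic energies, barriers from the separated molecules; the geometries come from B3LYP-D3(BJ)/def2-SVP. The barrier of this step: 12.6 kcal/mol at B3LYP-D3(BJ)/def2-SVP; 18.6 kcal/mol at ωB97M-V/def2-TZVP; the move, +6.0 kcal/mol. That move has a median of +4.7 kcal/mol in its class (180 steps computed alike) and runs from +3.9 kcal/mol to +6.2 kcal/mol in eight of ten: this step lies inside that span. The rule to carry over to a next step of this class computed alike: barrier at B3LYP-D3(BJ)/def2-SVP plus the class's median gives the barrier at ωB97M-V/def2-TZVP, within 1.5 kcal/mol for eight of ten or more of the steps counted. If nothing is added, this step's barrier at B3LYP-D3(BJ)/def2-SVP is 6.0 kcal/mol off the one at ωB97M-V/def2-TZVP; the class's median added gives a sum of 17.3 kcal/mol, 1.3 kcal/mol away: within the allowance. This step is itself among the 180 steps counted.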